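How far apart do two kinds of calculation put the barrier of this step, and what do I allow for on a next step of its class?

Take the drawing first: `[H]/[N:1]=[CH:6]\O.O=[CH2:4]>>O=[CH:4][NH:1][CH2:6]O`. The steps of one class all share one pattern of changing bonds between the same elements; in this step a carbon-hydrogen bond forms, a carbon-nitrogen bond forms, a carbon-hydrogen bond breaks and a carbon-nitrogen double bond becomes a single bond; the members are steps that start from two molecules, taken from a public data set and computed anew. Of a structure only the changing bonds, and which of them have an atom in common, decide on membership; 9 non-hydrogen atoms is the largest member's size.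

Now look at what sits on the reacting atoms. The first molecule, `[H]/[N:1]=[CH:6]\O`, has a carbon-nitrogen double bond between N1 and C6. N1 carries a hydrogen, and C6 carries a hydroxyl group and a hydrogen. The other molecule, `[CH2:4]=O`, is formaldehyde: C4 carries the carbonyl oxygen and two hydrogens, and H4 is one of those two. None of N1, C4 and C6 carries a carbon substituent.

In this step H4 passes from C4 to C6: C4-H4 breaks and C6-H4 forms. N1 attacks C4, N1-C4 forms as a new bond, and C6-N1 drops to a single bond. At the saddle point the reacting atoms N1, C4, H4 and C6 form a ring of four atoms. In the product, `O=[CH:4][NH:1][CH2:6]O`, N1 bears C4, C6 and its hydrogen, C4 is a formyl carbon, and C6 bears two hydrogens beside its hydroxyl group.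

Geometries from B3LYP-D3(BJ)/def2-SVP; on them electronic energies in the gas phase, barriers from the separated molecules. From B3LYP/def2-SVP to B3LYP-D3(BJ)/def2-SVP this step's barrier goes from 44.4 kcal/mol to 41.6 kcal/mol: by -2.8 kcal/mol. The 32 steps of its class computed alike show -4.7 kcal/mol in the median for that change, eight of ten between -5.8 kcal/mol and -3.5 kcal/mol: this step lies over the upper end of that span. What carries over to a next step computed alike is the barrier at B3LYP/def2-SVP plus the class's median, with an allowance of 1.2 kcal/mol, as an estimate of the barrier at B3LYP-D3(BJ)/def2-SVP: in the class itself that held for eight of ten or more of the steps. If nothing is added, this step's barrier at B3LYP/def2-SVP is 2.8 kcal/mol off the one at B3LYP-D3(BJ)/def2-SVP; with the median added the sum reads 39.7 kcal/mol and misses by 1.9 kcal/mol: outside the allowance. The 32 steps counted include this step.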